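How high is the barrier when this azide closes onto its ring nitrogen?

Let us begin with the drawing and leave the figures for later. The step is `c1cc(-c2ccoc2)[n:6][c:2]([N:4]=[N+:9]=[N-:1])c1>>c1cc(-c2ccoc2)[n:6]2[n:1][n:9][n:4][c:2]2c1`. On the left stands a six-membered ring of five carbons and one nitrogen with two substituents, one on each carbon beside the ring nitrogen N6. One of those carbons is C2, and it carries the azide chain through N4. The other carries a furan ring, joined through a carbon one atom removed from the furan oxygen. The three remaining ring carbons bear hydrogen. So N6 has the azide on one side and the furan on the other.

Now walk along the chain: C2 is bonded to N4, N4 to N9, and N9 to the end atom N1. As drawn, N9 bears a formal plus charge and N1 a formal minus charge, while C2-N4 is a single bond and N9-N1 a double bond. Count round from the ring nitrogen: N6, C2, N4, N9, N1. That makes five atoms in a row, and the link still missing runs between N1 and N6.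

On the right of the arrow that link is there. N6-N1 is a new bond, and a five-membered ring of four nitrogens and one carbon stands fused to the six-membered ring, the two rings sharing N6 and C2. Note which nitrogen makes the new bond: N1, the end of the chain. The formal charges of the azide are gone from the drawing, and no atom leaves the molecule. The furan ring is untouched, still on the carbon next to N6, which now has three bonds within the ring system.

What remains is the height of the climb to that closure.

No structure was relaxed in a solvent: each number there rests on single points at the gas-phase geometries and is set against the gas phase; energies are electronic, at B3LYP-D3(BJ)/def2-SVP, the barrier counted from the minimum at the reactant end of the path; 0.5 kcal/mol or less counts as about the same. For the closure of the chain onto N6, the calculation finds a barrier of 19.6 kcal/mol in the gas phase. With the conductor-like model, acetonitrile lowers the barrier by 0.9 kcal/mol; toluene lowers it by 0.4 kcal/mol: the second counts as about the same as in the gas phase. With SMD, acetonitrile lowers the barrier by 1.7 kcal/mol; toluene lowers it by 1.1 kcal/mol. The two continuum models part most for acetonitrile: SMD gives a barrier 0.8 kcal/mol lower than the conductor-like model. Charges are IAO charges. The labelled atoms are the ring nitrogen N6, the ring carbon C2 and the three azide nitrogens N4, N9 and N1; at them N6-N1 forms, and C2-N4 and N9-N1 change their bond order. The labelled atoms bear 0.36 e less charge, whatever its sign, at the transition state than at the reactant end of the path. In every 100 steps computed alike whose labelled atoms bear over 0.10 e less charge, signs aside, at the transition state, acetonitrile in the conductor-like model lowers the barrier in 31, raises it in 34 and leaves it about the same in 35: this step belongs to the 31 with the lower barrier; in SMD acetonitrile lowers this step's barrier.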